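`C1CC1[C@@H:2]([CH2:6][CH:8]=[CH2:7])[CH:4]=[CH2:9]>>C1CC1/[CH:2]=[CH:4]\[CH2:9][CH2:7][CH:8]=[CH2:6]`

`CC(C)[C@H:2]([CH2:6][CH:8]=[CH2:7])[CH:4]=[CH2:9]>>CC(C)/[CH:2]=[CH:4]\[CH2:9][CH2:7][CH:8]=[CH2:6]`

The two reactions shown share their class: either one, taken from left to right as drawn, is a Cope rearrangement.

The single change between the two structures is the group on C2: a cyclopropyl ring in the cyclopropyl member, an isopropyl group in the isopropyl member. On the left-hand side of each reaction stands a diene in which C2 carries that group, one hydrogen, a vinyl arm made of C4 and C9, and an allyl arm that runs from C6 through C8 to C7. On the right-hand side stands a diene built on the chain C2, C4, C9, C7, C8, C6, with the group at its C2 end. In both members, C7-C9 forms and C2-C6 breaks. C2-C4 rises to a double bond, C8-C6 rises to a double bond, C7-C8 drops to a single bond, and C4-C9 drops to a single bond. On the left-hand side the group stands on C2, the atom that gives up C2-C6; on the right-hand side it stands on C2 as well, now one end of the double bond C2-C4.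

A reaction energy is, for both members, the difference between the reactant and the product, each at its lowest located minimum, left-hand side subtracted from right-hand side; at neither level is a structure relaxed again: reactants and products stand as optimised at B3LYP-D3(BJ)/def2-SVP; which member has the lower, that is the more negative, reaction energy is said only for differences above 1.0 kcal/mol; only the level changes; the reaction energies stay electronic and in the gas phase.

The cyclopropyl member has a reaction energy of -2.5 kcal/mol at B3LYP-D3(BJ)/def2-SVP, the isopropyl member one of -1.4 kcal/mol; the cyclopropyl member's reaction energy is the lower of the two, by 1.1 kcal/mol.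

The cyclopropyl member's reaction energy at ωB97M-V/def2-TZVP amounts to -1.3 kcal/mol, the isopropyl member's to -0.6 kcal/mol; the two differ by 0.7 kcal/mol: too close to call.

On paper, the isopropyl member's reaction forwards and the cyclopropyl member's backwards add up to an exchange, whose energy is the isopropyl member's reaction energy less the cyclopropyl member's.

On going from B3LYP-D3(BJ)/def2-SVP to ωB97M-V/def2-TZVP the reaction energy of the cyclopropyl member shifts by +1.2 kcal/mol, the one of the isopropyl member by +0.8 kcal/mol: the difference goes from +1.1 kcal/mol to +0.7 kcal/mol, a change of 0.4 kcal/mol.

For this class the count runs over 249 pairs, which draw on 192 reactions: the median shift of a reaction energy is 1.7 kcal/mol in size, the median change of a difference 0.7 kcal/mol; eight in ten differences change by 1.3 kcal/mol or less; 184 pairs can be ranked at B3LYP-D3(BJ)/def2-SVP, and at ωB97M-V/def2-TZVP the ranking is unchanged in 155, reversed in none and lost, as too close, in 29; that count includes this pair.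

Given a further pair from this class, the difference at B3LYP-D3(BJ)/def2-SVP is kept as the estimate at ωB97M-V/def2-TZVP, with 1.3 kcal/mol either way covering eight cases out of ten; the ranking is kept in 155 of 184 ranked pairs; the 0.7 kcal/mol of a difference compares with 1.7 kcal/mol for a reaction energy on its own: at least double; whether either level is right in itself, these counts do not say.

In this pair the difference changes by 0.4 kcal/mol, within the rule's 1.3 kcal/mol; at B3LYP-D3(BJ)/def2-SVP the lower reaction energy belongs to the cyclopropyl member; at ωB97M-V/def2-TZVP the call is too close.

How often such an estimate holds was counted on some computed cases of the class; for further cases it may hold less often.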